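In `[CH2:6]=[C:5](C)[C:1](=[CH2:2])F`, C1 carries a fluorine and C5 carries a methyl group, and these two atoms are joined by a single bond; C2 and C6 are the bare methylene ends of the two double bonds. In `[O:9]=[CH:3]Cc1c(F)c(F)c(F)c(F)c1F`, the aldehyde carbon C3 carries one hydrogen and a methylene group attached to a pentafluorophenyl ring, and O9 is the carbonyl oxygen. The reaction as drawn is `C[C:5](=[CH2:6])[C:1](F)=[CH2:2].Fc1c(F)c(F)c(C[CH:3]=[O:9])c(F)c1F>>C[C:5]1=[C:1](F)[CH2:2][C@@H:3](Cc2c(F)c(F)c(F)c(F)c2F)[O:9][CH2:6]1`.

As drawn, from left to right, this step is a hetero-Diels-Alder reaction of a diene with a heterodienophile.

Read from the two sides, C2-C3 and C6-O9 are the two new bonds, and they close a six-membered ring that contains O9. C1-C5 rises to a double bond, while C2-C1, C5-C6 and C3-O9 each drop to a single bond.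

The forecaster judged that the methyl group would donate electrons to the diene. It reasoned that the pentafluorophenyl ring would lower the carbonyl energy somewhat across the one methylene. The forecaster thought that an aldehyde would be a poor dienophile with no Lewis acid at hand. For the reaction energy, the forecaster reasoned that two pi bonds would be traded for two new single bonds. It argued that the carbonyl pi bond given up would itself be strong. It judged that the fluoroalkene product would not be especially stabilized. It expected the methyl and the fluorine on the new alkene to give mild stabilization. The forecaster concluded that the reaction would be less exothermic than an all-carbon one.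

A convention comes first: unless something else is named, an energy here is an electronic energy at ωB97M-V/def2-TZVP on geometries from B3LYP-D3(BJ)/def2-SVP in the gas phase and a barrier is counted from the separated molecules. On that footing the calculation finds a 24.6 kcal/mol barrier above the separated molecules, in electronic energy at ωB97M-V/def2-TZVP//B3LYP-D3(BJ)/def2-SVP in the gas phase. The blind forecast of 31.0 kcal/mol for the barrier in electronic energy above the separated molecules at ωB97M-V/def2-TZVP//B3LYP-D3(BJ)/def2-SVP in the gas phase lies 6.4 kcal/mol over the calculated value.

The first correction brings in zero-point energy, and the step then has a 26.3 kcal/mol barrier above the separated molecules, in electronic energy with zero-point energy at ωB97M-V/def2-TZVP//B3LYP-D3(BJ)/def2-SVP in the gas phase. The enthalpy of activation is the heat content of the saddle point minus that of the separated molecules, with zero-point energy and thermal energy of motion counted in. In these terms the step shows a 25.7 kcal/mol barrier above the separated molecules, in enthalpy at ωB97M-V/def2-TZVP//B3LYP-D3(BJ)/def2-SVP in the gas phase. Free energy comes next, and with the harmonic treatment the climb comes out as a 39.9 kcal/mol barrier above the separated molecules, in free energy (harmonic, 1 atm) at ωB97M-V/def2-TZVP//B3LYP-D3(BJ)/def2-SVP in the gas phase. Treating the low modes after Grimme gives a 40.8 kcal/mol barrier above the separated molecules, in free energy (low modes after Grimme, 1 atm) at ωB97M-V/def2-TZVP//B3LYP-D3(BJ)/def2-SVP in the gas phase. The standard state is the last setting to change. With harmonic modes and the molar standard state, the calculation arrives at a 38.0 kcal/mol barrier above the separated molecules, in free energy (harmonic, 1 M) at ωB97M-V/def2-TZVP//B3LYP-D3(BJ)/def2-SVP in the gas phase. Its partner with the low modes after Grimme is a 38.9 kcal/mol barrier above the separated molecules, in free energy (low modes after Grimme, 1 M) at ωB97M-V/def2-TZVP//B3LYP-D3(BJ)/def2-SVP in the gas phase.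

The path leads to the ring `CC1=C(F)C[C@@H](Cc2c(F)c(F)c(F)c(F)c2F)OC1`. Its two ends show a -21.8 kcal/mol reaction energy between the minima at the two ends of the path, in electronic energy at B3LYP-D3(BJ)/def2-SVP in the gas phase. The same two minima give a -24.2 kcal/mol reaction energy between the minima at the two ends of the path, in electronic energy at ωB97M-V/def2-TZVP//B3LYP-D3(BJ)/def2-SVP in the gas phase. The separated molecules give a -29.1 kcal/mol reaction energy between the separate, relaxed molecules of the two sides, in electronic energy at ωB97M-V/def2-TZVP//B3LYP-D3(BJ)/def2-SVP in the gas phase. The blind forecast of -17.0 kcal/mol for the reaction energy in electronic energy between the separate, relaxed molecules of the two sides at ωB97M-V/def2-TZVP//B3LYP-D3(BJ)/def2-SVP in the gas phase lies 12.1 kcal/mol over the calculated value. This step's numbers are for its exo transition state.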